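The forecaster's first thought on seeing the structures was that the ring oxygen and the acetyl group would set the course of the step.

The step in question is `O=c1o[cH:5][cH:3][cH:6][c:7]1Cl.CC(=O)[C:1]#[CH:8]>>CC(=O)[C:1]1=[CH:8][C@@:7]2(Cl)C(=O)O[C@@H:5]1[CH:3]=[CH:6]2`. As drawn, from left to right, this step is a Diels-Alder reaction of a 2-pyrone with an alkyne. Partner A is `O=c1o[cH:5][cH:3][cH:6][c:7]1Cl`, which bears C3, C5, C6 and C7, and partner B is `[CH:8]#[C:1]C(C)=O`, which bears C1 and C8.

What can be read off the drawing? Partner A is a six-membered ring. Within it C5 is bonded to the ring oxygen and to C3, C3 is bonded to C6, and C6 is bonded to C7. C7 carries the chlorine and is bonded to the carbonyl carbon. In partner B a triple bond joins C8 and C1, C1 carries the acetyl group, and C8 carries a hydrogen. Two bonds form, C7-C8 and C5-C1. The carbonyl carbon and the ring oxygen stay on as a bridge between C7 and C5. The product is drawn with a double bond at C8-C1 and another at C6-C3.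

Which ends should draw closest? The forecaster mistakenly reasoned that the lone pair of the ring oxygen made C5 the nucleophilic end of partner A; in fact that lone pair enriches the far end of the diene, C7. In the same vein, the forecaster thought that the chlorine and the carbonyl left C7 less electron rich, though C7 is probably the richer end. It reasoned that the acetyl group pulled electron density out of the triple bond. The forecaster concluded that C8 was the electrophilic end of partner B and that C1 was the weaker one. In the drawn connections C8 would meet C7 and C5 would meet C1. C7-C8 should be clearly the shorter forming bond at the transition state. C5-C1 should stay the longer one, kept back by the acetyl group on C1 and by what the forecaster took for a poor match of its two carbons.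

What should the step cost? The forecaster reasoned that partner A would sacrifice the stabilization of its ring. It reasoned that the linear carbons of partner B would have to bend. It also expected a free-energy penalty for bringing two molecules together. The forecaster concluded that the barrier would reflect all three costs. The forecaster pictured a central transition state.

Now the calculation, and the shape of the path. The path has a single stage, and the saddle point on it has a single imaginary frequency of 488i cm-1.

How long are the new bonds there? The optimised structure has C7-C8 measuring 2.31 Å at the transition state. The forecast of 2.15 Å for C7-C8 came out 0.16 Å too short. On the side of the ring oxygen, the same structure has C5-C1 measuring 2.12 Å. The forecast of 2.45 Å for C5-C1 came out 0.33 Å too long. C7-C8 at the transition state, 2.31 Å, is longer than C5-C1, 2.12 Å. For comparison, the path ends with C7-C8 measuring 1.52 Å at the product end of the path and C5-C1 measuring 1.52 Å.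

How do the two carbon pairs share the motion across the saddle point? Of the stretching of the two forming bonds in the imaginary mode, C7-C8 makes up 39%, and of the stretching of the two forming bonds in the imaginary mode, C5-C1 makes up 61%.

For what comes next, the charges are IAO charges and the bond orders are of Wiberg's kind, in the IAO basis, at B3LYP-D3(BJ)/def2-SVP.

Which way does electron density pass between the two molecules? The gap from the HOMO of partner A to the LUMO of partner B at B3LYP-D3(BJ)/def2-SVP, 4.9 eV, is smaller than the gap from the HOMO of partner B to the LUMO of partner A at B3LYP-D3(BJ)/def2-SVP, 5.3 eV. In the computed structure, partner A has given up 0.04 e of charge at the transition state, and partner B has taken up 0.04 e of charge at the transition state.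

How high is the barrier? In what follows, barriers are counted from the separated molecules; unless something else is named they are given in free energy (harmonic, 1 M), in the gas phase, at ωB97M-V/def2-TZVP//B3LYP-D3(BJ)/def2-SVP. Several levels can be set side by side on the same geometries. The barrier in free energy (harmonic, 1 M) above the separated molecules in the gas phase, always with the saddle point and the minima on both sides as optimised at B3LYP-D3(BJ)/def2-SVP, comes to 24.8 kcal/mol at B3LYP-D3(BJ)/def2-SVP, 33.6 kcal/mol at B3LYP/6-31G(d), 25.3 kcal/mol at PBE0-D3(BJ)/def2-TZVP, 32.7 kcal/mol at ωB97X-D/def2-TZVP and 29.4 kcal/mol at ωB97M-V/def2-TZVP. The blind forecast of 30.0 kcal/mol for the barrier in free energy (harmonic, 1 M) above the separated molecules at ωB97M-V/def2-TZVP//B3LYP-D3(BJ)/def2-SVP in the gas phase came out 0.6 kcal/mol too high, which counts as a hit. The step as a whole comes with a reaction energy in free energy (harmonic, 1 M) between the separate, relaxed molecules of the two sides at ωB97M-V/def2-TZVP//B3LYP-D3(BJ)/def2-SVP in the gas phase that comes to -27.7 kcal/mol.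

How far have the bonds come at the saddle point? The computed structure has a C7-C8 bond order of 0.29 at the transition state and a C5-C1 bond order of 0.37. Around the ring of partner A stand a C6-C3 bond order of 1.46, a C7-C6 bond order of 1.38 and a C3-C5 bond order of 1.35. In partner B the calculation has a C8-C1 bond order of 2.39. The two forming bonds have made 33% of their change in bond order on average, with a synchronicity of 0.88 at the transition state. The blind forecast that the transition state would be central does not hold: the saddle point is early.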